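Let us start with what is drawn. In `CO[B:2](OC)[CH2:3][CH:1]=[CH2:7]` the boron B2 carries two methoxy groups and the methylene C3, and C3 is joined through C1 to the terminal methylene C7. In `C=C[CH:8]=[O:9]` the carbonyl carbon C8 bears a vinyl group and the oxygen O9. On the way to `C=C[C@H:8]([CH2:7][CH:1]=[CH2:3])[O:9][B:2](OC)OC` C7-C8 forms, B2-O9 forms and C3-B2 breaks. The reacting atoms make a ring of six atoms at the transition state, and its shape is a boat.

The forecaster reasoned that a weak bond to boron and a carbonyl pi bond would be traded for a strong boron-oxygen bond and a new carbon-carbon bond, so the step should release energy. It thought that the methoxy groups already feed the empty orbital on boron, which should temper that release and should make the climb steeper. The vinyl group was expected to add something to the climb. The forecaster argued that a boat would eclipse the two fragments and would cost extra over a chair.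

Now we need a convention: energies are given in electronic energy at ωB97M-V/def2-TZVP//B3LYP-D3(BJ)/def2-SVP in the gas phase, unless something else is named, and a barrier is counted from the separated molecules. With that fixed, we write on the board a barrier of 12.3 kcal/mol in electronic energy above the separated molecules at ωB97M-V/def2-TZVP//B3LYP-D3(BJ)/def2-SVP in the gas phase. On the height of the saddle point, the blind forecast of 20.0 kcal/mol for the barrier in electronic energy above the separated molecules at ωB97M-V/def2-TZVP//B3LYP-D3(BJ)/def2-SVP in the gas phase was 7.7 kcal/mol too high. For the two sides of the equation we find a reaction energy in electronic energy between the separate, relaxed molecules of the two sides at ωB97M-V/def2-TZVP//B3LYP-D3(BJ)/def2-SVP in the gas phase that comes to -41.3 kcal/mol. The blind forecast of -28.0 kcal/mol for the reaction energy in electronic energy between the separate, relaxed molecules of the two sides at ωB97M-V/def2-TZVP//B3LYP-D3(BJ)/def2-SVP in the gas phase was 13.3 kcal/mol too high.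

The same saddle point carries other numbers. Zero-point energy is the vibrational energy that a molecule keeps even in its lowest vibrational state. Once we include it, going from electronic energy to electronic energy with zero-point energy at B3LYP-D3(BJ)/def2-SVP in the gas phase raises the barrier, counted from the separated molecules, by 1.5 kcal/mol. For the next kind, going from electronic energy to enthalpy at B3LYP-D3(BJ)/def2-SVP in the gas phase moves the barrier, counted from the separated molecules, by 0.3 kcal/mol, which counts as about the same. With entropy in the count, the calculation gives a barrier of 29.2 kcal/mol in free energy (harmonic, 1 atm) above the separated molecules at ωB97M-V/def2-TZVP//B3LYP-D3(BJ)/def2-SVP in the gas phase. Treating the low modes differently leaves us with a barrier of 28.4 kcal/mol in free energy (low modes after Grimme, 1 atm) above the separated molecules at ωB97M-V/def2-TZVP//B3LYP-D3(BJ)/def2-SVP in the gas phase. Changing the standard state of the harmonic value, we get a barrier of 27.3 kcal/mol in free energy (harmonic, 1 M) above the separated molecules at ωB97M-V/def2-TZVP//B3LYP-D3(BJ)/def2-SVP in the gas phase.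

What remains is the starting point of the count. If the two partners form a complex and we count from there, we obtain a barrier of 17.6 kcal/mol in electronic energy above the complex of the two partners at ωB97M-V/def2-TZVP//B3LYP-D3(BJ)/def2-SVP in the gas phase.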